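The bonds to be made and broken can be read from the drawing: `C[C:5]#[N+:2][CH-:9]/[C:7](C)=[N:1]/c1cc(F)cc(F)c1>>C[c:5]1[n:2][cH:9][c:7](C)[n:1]1-c1cc(F)cc(F)c1`. As drawn, from left to right, this step is a ring closure of a C-imidoyl nitrile ylide to an imidazole. C5-N1 is the one bond to be made, and no bond has to be broken. The reactant is an open chain, and its reacting atoms run in the order C5, N2, C9, C7, N1. C5 carries a methyl group and is tied to N2 by a triple bond. N2 bears a formal positive charge, and its neighbour C9, a carbon with one hydrogen, bears a formal negative charge. C7 carries the second methyl group, is singly bonded to C9 and doubly bonded to N1. N1 carries a phenyl ring with a fluorine atom on each meta position. The product is neutral, with no formal charges, and its five-membered ring holds C5, N2, C9, C7 and N1. Written with localised bonds, that ring has C5-N2 as a double bond, where the reactant has a triple bond. C9-C7 rises to a double bond, and C7-N1 drops to a single bond. N1 now has three neighbours, C5, C7 and the fluorinated phenyl ring, and it stands between the two methyl-bearing carbons. N2 has two neighbours, C5 and C9, and carries no substituent. A solvent model enters by single points alone, on the geometries optimised in the gas phase; barriers are heights above the reactant at its lowest located minimum; barriers are told in electronic energy, at B3LYP-D3(BJ)/def2-SVP. For this step a barrier of 1.2 kcal/mol in the gas phase stands beside one of 1.8 kcal/mol in a conductor-like polarizable continuum model of toluene: a change of +0.6 kcal/mol. Taking the 64 counted steps of the class together, the same change of medium shifts the barrier by +0.5 kcal/mol in the median, and by +0.2 kcal/mol to +0.8 kcal/mol in eight of ten; this step is one of the counted; it lies within that span. If a further step of this class is in question, its barrier in the gas phase plus 0.5 kcal/mol stands for the one in the conductor-like model of toluene; the margin on that is 0.3 kcal/mol (so far does the span reach from its median); such a margin leaves the continuum model's own error aside; more than half of the median shift is margin here (0.3 kcal/mol of 0.5 kcal/mol): the direction carries to a further step, the size much less so. Carried out on this step, the rule gives 1.2 kcal/mol plus 0.5 kcal/mol, that is 1.7 kcal/mol, while the conductor-like model of toluene gives 1.8 kcal/mol, and that leaves 0.1 kcal/mol, inside the margin; with nothing added the gap would be 0.6 kcal/mol.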